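Look at the two reactants side by side before you think about any energy. The amino member is `C=[C:6]1C[C:9](C)=[C:4](N)[NH:3]1`, the hydroxy member is `C=[C:6]1C[C:9](C)=[C:4](O)[NH:3]1`. Each is a ring of five atoms with a methylene group outside the ring on C6 and a methyl group on C9. What is changed? Only the group on C4, and nothing else.

Where does C4 sit? It gains and loses no bond as drawn, but it is bonded to N3 on one side and to C9 on the other. With labels the amino reaction reads `C=[C:6]1C[C:9](C)=[C:4](N)[NH:3]1>>[H]/[N:3]=[C:4](\N)[C:9]1(C)C[C:6]1=C`. The bond N3-C6 breaks. The bond C6-C9 forms, and a ring of three carbon atoms closes. N3-C4 rises to a double bond, and C4-C9 drops to a single bond. The four reacting atoms make a ring of four at the transition state.

What would you expect from the structures alone? A forecaster reasoned that electron density would drain from C9 through C4 onto N3. It reasoned that C4 would carry a partial positive charge at the transition state, and that the groups attached to it would have to stabilise that charge. The forecaster judged the amino group to be the stronger donor, and it thought that this group would also make C9 the keener nucleophile. The hydroxy group was expected to donate less and to withdraw more. The methylene group on C6 was expected to help both members alike.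

Now you need energies, and a convention for them: barriers are counted from the reactant as the data set optimised it on its own; unless something else is named they are given in electronic energy, in the gas phase, at B3LYP-D3/TZVP. The energies are the RGD1 data set's own, at B3LYP-D3/TZVP; the set assigned each saddle point to its reaction with a trained classifier and reports no path followed from any of them at a DFT level; bond orders and charges are ours, at B3LYP-D3(BJ)/def2-SVP on the data set's geometries. On the two barriers: the blind forecast that the amino member would have the lower barrier does not hold: the barrier in electronic energy at B3LYP-D3/TZVP in the gas phase (above the reactant as the data set optimised it on its own) for the amino member, 74.4 kcal/mol, and that for the hydroxy member, 73.7 kcal/mol, are about the same. Set one beside the other, the barrier in electronic energy at B3LYP-D3/TZVP in the gas phase (above the reactant as the data set optimised it on its own) of the hydroxy member and that of the amino member lie 0.7 kcal/mol apart, which counts as about the same.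

What do the two saddle points show? A word on the quantities: the bond orders are of Wiberg's kind, in the IAO basis and the charges are IAO charges, at B3LYP-D3(BJ)/def2-SVP on the data set's geometries. The changed group stands next to N3. The bond to ask about there is N3-C6, and then C6-C9: at the transition state of the hydroxy member, N3-C6 is further along than C6-C9. How evenly do the bonds change? The calculation gives this comparison: the synchronicity at the transition state of the amino member, 0.88, is larger than that at the transition state of the hydroxy member, 0.74. For the nitrogen atom itself, the charge on N3 at the transition state of the amino member, -0.50 e, is more positive than that at the transition state of the hydroxy member, -0.54 e. Elsewhere, the two members are about the same in the mean share of their change in bond order that the two forming and breaking bonds have made, the charge on C6 and the charge on C9, all at the transition state. As to position, the transition state is central in both members.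

That leaves the product side, with its three-membered ring in each member, and there the calculation finds that the reaction energy in electronic energy at B3LYP-D3/TZVP in the gas phase (between the molecules of the two sides, each as the data set optimised it on its own) for the amino member, 22.2 kcal/mol, is higher than that for the hydroxy member, 17.2 kcal/mol.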